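Let us start with what is drawn. The diene `C/[CH:2]=[CH:3]/[CH:5]=[CH2:9]` carries a methyl group on C2 and nothing but hydrogens on C9. The alkene partner `C/[CH:7]=[CH:4]/C=O` carries a methyl group on C7 and the aldehyde group on C4. In the product `C[C@H:2]1[CH:3]=[CH:5][CH2:9][C@H:4](C=O)[C@H:7]1C` the new bonds are C9-C4 and C2-C7. C9-C5, C3-C2 and C4-C7 each drop to a single bond, and C5-C3 rises to a double bond. The two methyl groups end up on neighbouring ring carbons, with the aldehyde group next to them. We take the exo path, with the reacting atoms in a ring of six at the saddle point.

What would one say about the energies from the drawing alone? The forecaster reasoned that trading two pi bonds for two sigma bonds should release a great deal of energy. It thought that the adjacent methyl groups would take a small amount back. For the barrier, the forecaster judged the aldehyde to be a mild help only, and it expected the methyl groups to add some cost.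

Now we need a convention: what follows is electronic energy at ωB97M-V/def2-TZVP on geometries from B3LYP-D3(BJ)/def2-SVP in the gas phase wherever nothing else is named, with each barrier counted from the separated molecules. For this saddle point we write on the board a 19.6 kcal/mol barrier in electronic energy above the separated molecules at ωB97M-V/def2-TZVP//B3LYP-D3(BJ)/def2-SVP in the gas phase. On the height of the climb, the blind forecast of 24.5 kcal/mol for the barrier in electronic energy above the separated molecules at ωB97M-V/def2-TZVP//B3LYP-D3(BJ)/def2-SVP in the gas phase lies 4.9 kcal/mol over the calculated value. The other side of the profile is a reaction energy in electronic energy between the separate, relaxed molecules of the two sides at ωB97M-V/def2-TZVP//B3LYP-D3(BJ)/def2-SVP in the gas phase that comes to -39.8 kcal/mol. The blind forecast of -39.5 kcal/mol for the reaction energy in electronic energy between the separate, relaxed molecules of the two sides at ωB97M-V/def2-TZVP//B3LYP-D3(BJ)/def2-SVP in the gas phase lies 0.3 kcal/mol over the calculated value and counts as a hit.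

Next, the starting point of the count. If we let the two partners meet before we begin counting, we get a 19.7 kcal/mol barrier in electronic energy above the complex of the two partners at ωB97M-V/def2-TZVP//B3LYP-D3(BJ)/def2-SVP in the gas phase. At the level of the geometry itself, counted from the complex of the two partners the barrier in electronic energy at B3LYP-D3(BJ)/def2-SVP in the gas phase is 2.2 kcal/mol higher than counted from the separated molecules. Keep basis-set superposition in mind: with a double-zeta basis, partners that sit close use each other's basis functions, so the complex and the saddle point both come out a few kcal/mol too low relative to the separated molecules.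

Finally we keep the structures fixed and change only the level: with the saddle point and the minima on both sides kept as optimised at B3LYP-D3(BJ)/def2-SVP, the barrier in electronic energy above the separated molecules in the gas phase comes to 13.2 kcal/mol at B3LYP-D3(BJ)/def2-SVP, 17.5 kcal/mol at B3LYP-D3(BJ)/def2-TZVP, 18.6 kcal/mol at M06-2X/def2-TZVP, 16.8 kcal/mol at ωB97X-D/def2-SVP and 19.6 kcal/mol at ωB97M-V/def2-TZVP. Taking the shifts one at a time, set against B3LYP-D3(BJ)/def2-SVP, ωB97X-D/def2-SVP//B3LYP-D3(BJ)/def2-SVP raises the barrier, counted from the separated molecules, by 3.6 kcal/mol, both in electronic energy in the gas phase. Going on to the triple-zeta basis, set against B3LYP-D3(BJ)/def2-SVP, B3LYP-D3(BJ)/def2-TZVP//B3LYP-D3(BJ)/def2-SVP raises the barrier, counted from the separated molecules, by 4.3 kcal/mol, both in electronic energy in the gas phase. And for the remaining functional, set against B3LYP-D3(BJ)/def2-SVP, M06-2X/def2-TZVP//B3LYP-D3(BJ)/def2-SVP raises the barrier, counted from the separated molecules, by 5.4 kcal/mol, both in electronic energy in the gas phase.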